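What happens when these two molecules meet, `C[N+:8](=[CH2:3])[N-:9]C(=O)c1ccccc1.CO[C:5]#[CH:7]>>CO[C:5]1=[CH:7][N:9](C(=O)c2ccccc2)[N:8](C)[CH2:3]1`, and how high is the barrier on the way?

The forecaster reasoned that the triple bond would have to bend on its way into a ring, and that this bending would cost stabilization. Let us keep that thought in mind and read the drawing slowly, as you could with a pencil in your hand.

As drawn, from left to right, this step is a 1,3-dipolar cycloaddition of an azomethine imine to an alkyne. Partner A is `[CH2:3]=[N+:8](C)[N-:9]C(=O)c1ccccc1`, which bears C3, N8 and N9, and partner B is `[CH:7]#[C:5]OC`, which bears C5 and C7. In partner A, C3 is a methylene end joined by a double bond to N8. N8 carries a methyl group and the positive charge, and N9 carries the benzoyl group and the negative charge. In partner B, C5 carries the methoxy group and is joined by a triple bond to C7, which bears one hydrogen. Two bonds form, C3-C5 and N9-C7, and C3-N8 drops to a single bond while C5-C7 drops to a double bond. The product is a five-membered ring with two adjacent nitrogens and one double bond, and the methoxy group sits on that double bond.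

Now back to the forecast, with the atoms in place. The forecaster reasoned that the benzoyl group on N9 would delocalize the negative charge and dampen the nucleophilicity of partner A. The forecaster judged that partner B would be activated and that partner A would be a fairly reactive dipole. The barrier, counted from the weakly bound complex, was expected to come out of that balance. The transition state was expected to sit roughly midway between reactants and product in geometry. The forecaster reasoned that C3-C5 should be a little shorter than N9-C7 because a carbon-carbon partial bond would be the more covalent one and C3 the more reactive end of the dipole.

With those expectations written down, we can open the calculation. The path runs in one stage. Take the two bonds one at a time. The optimised saddle point has C3-C5 measuring 2.18 Å at the transition state, and the forecast of 2.25 Å for C3-C5 proved 0.07 Å too long, which counts as a hit. On the nitrogen side, the same structure has N9-C7 measuring 2.42 Å, and the forecast of 2.38 Å for N9-C7 proved 0.04 Å too short, which counts as a hit. For comparison, the closed ring has C3-C5 measuring 1.51 Å at the product end of the path and N9-C7 measuring 1.42 Å.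

How far have the bonds come at that point? We need a convention for the answer: charges are IAO charges and bond orders are Wiberg bond orders in the IAO basis, at B3LYP-D3(BJ)/def2-SVP. Begin with the atoms at the ends of the bonds. Partner A's nitrogen end shows -0.38 e on N9 at the reactant end of the path and then -0.31 e on N9 at the transition state. Partner B's terminal carbon shows -0.31 e on C7 at the reactant end of the path and then -0.29 e on C7 at the transition state. Now the bonds themselves. The saddle point has C3-C5 with a bond order of 0.30 and N9-C7 with a bond order of 0.21. Inside the partners, it has C3-N8 with a bond order of 1.42 and C5-C7 with a bond order of 2.44. C3-C5 has covered 30% of the way to its product bond order, and N9-C7 has covered 20% of the way to its product bond order. The pair shows a synchronicity of 0.80 at the transition state. The two forming bonds have made 25% of their change in bond order on average at the transition state. The blind forecast that the transition state would be central does not hold: the transition state is early.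

That leaves the energy, your second question. Energies are given in electronic energy at ωB97M-V/def2-TZVP//B3LYP-D3(BJ)/def2-SVP in the gas phase and a barrier is counted from the complex of the two partners, unless something else is named. For the whole step, the calculation reports a reaction energy that comes to -65.1 kcal/mol in electronic energy between the minima at the two ends of the path at ωB97M-V/def2-TZVP//B3LYP-D3(BJ)/def2-SVP in the gas phase. To reach the saddle point, each partner has to change shape, and the electronic distortion energy of partner A at B3LYP-D3(BJ)/def2-SVP in the gas phase, 12.8 kcal/mol, is larger than that of partner B, 9.0 kcal/mol. The 12.8 kcal/mol of electronic energy to distort partner A, the 9.0 kcal/mol of electronic energy to distort partner B and the electronic interaction energy of -13.9 kcal/mol between them add up to the barrier of 7.9 kcal/mol in electronic energy above the separated molecules at B3LYP-D3(BJ)/def2-SVP in the gas phase. Counted from the complex, the step faces a barrier that comes to 13.0 kcal/mol in electronic energy above the complex of the two partners at ωB97M-V/def2-TZVP//B3LYP-D3(BJ)/def2-SVP in the gas phase. The blind forecast of 15.0 kcal/mol for the barrier in electronic energy above the complex of the two partners at ωB97M-V/def2-TZVP//B3LYP-D3(BJ)/def2-SVP in the gas phase proved 2.0 kcal/mol too high, which counts as a hit.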